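Start from the drawing, with the groups at the reacting atoms: `Brc1ccc([C:4](=[O:6])[N-:8][N+:3]#[C:2]c2ccccc2)cc1>>Brc1ccc(-[c:4]2[o:6][c:2](-c3ccccc3)[n:3][n:8]2)cc1`.

As drawn, from left to right, this step is a ring closure of an N-acyl nitrile imine to a 1,3,4-oxadiazole.

C4 is a carbonyl carbon. It carries O6 by a double bond, N8 by a single bond, and a phenyl ring with bromine para to C4. N8 bears the formal negative charge and has two neighbours, C4 and N3. N3 bears the formal positive charge and is joined to C2 by a triple bond. C2 carries a plain phenyl ring with no substituent. Neither ring holds a bond that changes in this step, and the bromine is attached to none of the labelled atoms. No hydrogen sits on any labelled atom either. Read along the connections, the labelled atoms run O6, C4, N8, N3, C2, with O6 at one end and C2 at the other, so joining those two ends closes a ring.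

C2-O6 is the one new bond, and no bond breaks. The remaining changes are changes of bond order, read with the product's ring written in alternating bonds. C4-O6 drops to a single bond. N8-C4 rises to a double bond. C2-N3, triple in the reactant, is a double bond in the product. The product holds a new five-membered ring of one oxygen, two nitrogens and two carbons, with no formal charge left on any atom. C4 keeps its bromine-bearing phenyl ring and C2 keeps its plain phenyl ring, both now as substituents on that ring.

Both barriers count from the reactant at its lowest located minimum, at B3LYP-D3(BJ)/def2-SVP in the gas phase, with geometries and harmonic frequencies of that level; in this class one molecule passes through the saddle point. Added here is the change in zero-point energy, the energy that a molecule's vibrations keep even at absolute zero. A correction of -0.4 kcal/mol leads from 6.6 kcal/mol in electronic energy to 6.2 kcal/mol with zero-point energy. 97 reactions of the class are counted: their median correction is -0.4 kcal/mol, and four of five run from -0.5 kcal/mol to -0.3 kcal/mol. Among these reactions a correction of -0.4 kcal/mol brought the electronic barrier to the one with zero-point energy, within a margin of 0.1 kcal/mol, in at least four cases in five. 6.6 kcal/mol less 0.4 kcal/mol leaves 6.2 kcal/mol; computed: 6.2 kcal/mol; the gap, 0.0 kcal/mol, lies inside the margin.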